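`c1ccc([CH:4]=[N+:6]=[N-:7])cc1.C[C:3]#[C:5]C(F)(F)F`

The bonds to be made join C4 and N7 of `c1ccc([CH:4]=[N+:6]=[N-:7])cc1` to C3 and C5 of `C[C:3]#[C:5]C(F)(F)F`. C4 carries a hydrogen and the phenyl group. It is doubly bonded to N6, and N6 is doubly bonded in turn to the end nitrogen N7; as drawn, N6 bears a formal plus charge and N7 a formal minus charge. The other molecule has C3 and C5 triply bonded, with a methyl group on C3 and a trifluoromethyl group on C5. Two new bonds form, and nothing is drawn as broken outright. C4-N6 drops to a single bond. C3-C5, triple in the starting molecule, stands as a double bond in the ring of the product, and the formal charges are gone.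

Which atom goes to which? There are two ways of pairing them. Path 2 makes C4-C5 and N7-C3: `c1ccc([CH:4]=[N+:6]=[N-:7])cc1.C[C:3]#[C:5]C(F)(F)F>>C[C:3]1=[C:5](C(F)(F)F)[C@H:4](c2ccccc2)[N:6]=[N:7]1`. Path 1 makes C4-C3 and N7-C5: `c1ccc([CH:4]=[N+:6]=[N-:7])cc1.C[C:3]#[C:5]C(F)(F)F>>C[C:3]1=[C:5](C(F)(F)F)[N:7]=[N:6][C@H:4]1c1ccccc1`. Each way closes a ring of five atoms, and the ring holds C3, C4, C5, N6 and N7 in each product. The difference lies in the neighbours. In the product of path 2, the carbon with the phenyl group is bound to the carbon with the trifluoromethyl group, and N7 is bound to the carbon with the methyl group. In the product of path 1 these partners are exchanged: C4 is bound to the methyl-bearing C3, and N7 to C5 with its trifluoromethyl group. The fork leaves open questions. What does each transition state look like? How high is the barrier of each path? How do the two products compare in energy?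

Take the structures of the transition states in turn, and with them the measure of how far a new bond has come. The bond orders are of Wiberg's kind, in the IAO basis, at B3LYP-D3(BJ)/def2-SVP. On path 2, C4 meets the trifluoromethyl-bearing C5 and N7 meets the methyl-bearing C3, and the reacting atoms form a ring of five atoms. The optimised saddle point has C4-C5 at 2.26 Å and N7-C3 at 2.30 Å at the transition state of path 2. In this structure, C4-C5 has made 28% of its change in bond order, and N7-C3 has made 24% of its change in bond order.

Path 1 brings C4 to the methyl-bearing C3 and N7 to the trifluoromethyl-bearing C5, and here too the reacting atoms form a ring of five atoms. Its saddle point shows C4-C3 at 2.29 Å and N7-C5 at 2.26 Å at the transition state of path 1. In this structure, C4-C3 has made 29% of its change in bond order, and N7-C5 has made 23% of its change in bond order.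

Where do these two structures stand between the ends of their paths? The transition state is early in both paths.

Now the energy. How high does each path reach from the two starting molecules? Unless something else is named, barriers are counted from the separated molecules and given in electronic energy, in the gas phase, at ωB97M-V/def2-TZVP//B3LYP-D3(BJ)/def2-SVP. Going from path 2 to path 1 raises the barrier in electronic energy above the separated molecules at ωB97M-V/def2-TZVP//B3LYP-D3(BJ)/def2-SVP in the gas phase by 1.4 kcal/mol, from 12.2 kcal/mol to 13.6 kcal/mol. With both barriers in place, path 2 is favoured over path 1, of the paths computed.

What of the two rings at the far side of the paths? They hold the same atoms and differ in the carbon bound to C4 and the carbon bound to N7, and their energies need a comparison of their own. The reaction energy in electronic energy between the separate, relaxed molecules of the two sides at ωB97M-V/def2-TZVP//B3LYP-D3(BJ)/def2-SVP in the gas phase on path 2, -56.0 kcal/mol, is lower than that on path 1, -54.8 kcal/mol.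

One question remains: what barriers does the method of the geometries give for these two saddle points? The barrier in electronic energy above the separated molecules at B3LYP-D3(BJ)/def2-SVP in the gas phase on path 1, 10.8 kcal/mol, is higher than that on path 2, 8.4 kcal/mol.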